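The bonds at stake can be read off `FC(F)(F)[C:9]#[N+:6][O-:5].CC(=O)[N:1]=[C:3]=O>>CC(=O)[n:1]1[c:9](C(F)(F)F)[n:6][o:5][c:3]1=O`: C9-N1 and O5-C3 have to be made, and none has to be broken outright. Each link between atoms in the reactants survives into the product, and the product carries a five-membered ring. As drawn, from left to right, this step is a 1,3-dipolar cycloaddition of a nitrile oxide to an isocyanate. Partner A is `[O-:5][N+:6]#[C:9]C(F)(F)F`, which bears O5, N6 and C9, and partner B is `CC(=O)[N:1]=[C:3]=O`, which bears N1 and C3. The trifluoromethyl group sits on C9, the acetyl group sits on N1, and C3 keeps its exocyclic oxygen.

What has to be known before any height is discussed? Does the path stop at an intermediate? At the saddle point, how long are the new contacts, and is one of them further along than the other? The optimised structure, with a single imaginary frequency of 449i cm-1, has lengths of 2.11 Å for C9-N1 and 2.13 Å for O5-C3 at the transition state. The yardsticks for those contacts are C9-N1 measuring 1.39 Å at the product end of the path and O5-C3 measuring 1.37 Å. Lengths alone leave the question of progress open, so bond orders come next. Here by bond order is meant the Wiberg bond order in the IAO basis, by charge the IAO charge, at B3LYP-D3(BJ)/def2-SVP. C9-N1 stands at 26% of its change in bond order at the transition state, and O5-C3 stands at 23% of its change in bond order. C9-N1 and O5-C3 are about equally far along at the transition state. On the position of that point and the form of the path, the saddle point is early, and the path runs in one stage.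

What has become of the connections already present in the partners? That structure holds C9-N6 with a bond order of 2.13 at the transition state, N1-C3 with a bond order of 1.64 and N6-O5 with a bond order of 1.37.

Now the height of the climb, for which the terms need fixing: energies are given in free energy (low modes after Grimme, 1 atm) at ωB97X-D/def2-TZVP//B3LYP-D3(BJ)/def2-SVP in the gas phase and a barrier is counted from the separated molecules, unless something else is named. The calculation gives a barrier of 40.1 kcal/mol at ωB97X-D/def2-TZVP//B3LYP-D3(BJ)/def2-SVP in the gas phase, in free energy (low modes after Grimme, 1 atm), above the separated molecules. What does it cost to bend each partner into shape? The electronic distortion energy of partner A at B3LYP-D3(BJ)/def2-SVP in the gas phase, 25.7 kcal/mol, is larger than that of partner B, 13.0 kcal/mol. Set beside those costs stands an electronic interaction energy of -19.9 kcal/mol between the two distorted partners at the transition state at B3LYP-D3(BJ)/def2-SVP in the gas phase.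

Where does the step end? Its computed end point comes with a -29.9 kcal/mol reaction energy at ωB97X-D/def2-TZVP//B3LYP-D3(BJ)/def2-SVP in the gas phase, in free energy (low modes after Grimme, 1 atm), between the separate, relaxed molecules of the two sides.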